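`F[C:5]([CH:7]=[CH2:8])=[CH2:4].CC(=O)/[CH:9]=[CH:1]/Cl`

Six atoms carry every change in this step, and at the saddle point they form one ring: C1, C4, C5, C7, C8 and C9. What has to be known about that ring? To begin with, which molecule brings which atoms. The diene `F[C:5]([CH:7]=[CH2:8])=[CH2:4]` brings C4, C5, C7 and C8, with fluorine on C5. Its partner `CC(=O)/[CH:9]=[CH:1]/Cl` brings C9, which bears the acetyl group, and C1, which bears chlorine. Read from the drawn structures toward `CC(=O)[C@@H:9]1[CH2:8][CH:7]=[C:5](F)[CH2:4][C@H:1]1Cl`, C8-C9 forms and C4-C1 forms. C7-C5 rises to a double bond. C8-C7 drops to a single bond, C5-C4 drops to a single bond, and C9-C1 drops to a single bond. The diene reacts s-cis and the approach is endo.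

How high is the saddle point above the two molecules? A sceptic asks at once what such a number means, and a convention has to be fixed before any answer. Here the level is B3LYP-D3(BJ)/def2-SVP in the gas phase and the energies are given in electronic energy, unless something else is named; a barrier is counted from the separated molecules. The saddle point and the minima on both sides were optimised there, and every other level is a single point on those structures. At the geometry's own level the calculation gives a barrier in electronic energy above the separated molecules at B3LYP-D3(BJ)/def2-SVP in the gas phase that comes to 12.0 kcal/mol. How much energy is released on the way to the cyclohexene? The same structures yield a reaction energy in electronic energy between the separate, relaxed molecules of the two sides at B3LYP-D3(BJ)/def2-SVP in the gas phase that comes to -46.7 kcal/mol.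

What does the number become with a second basis set? The single points return a barrier in electronic energy above the separated molecules at B3LYP-D3(BJ)/6-31G(d)//B3LYP-D3(BJ)/def2-SVP in the gas phase that comes to 11.6 kcal/mol. Set against the starting value, going from B3LYP-D3(BJ)/def2-SVP to B3LYP-D3(BJ)/6-31G(d)//B3LYP-D3(BJ)/def2-SVP, in electronic energy in the gas phase, moves the barrier, counted from the separated molecules, by 0.4 kcal/mol, which counts as about the same. The product side comes with a reaction energy in electronic energy between the separate, relaxed molecules of the two sides at B3LYP-D3(BJ)/6-31G(d)//B3LYP-D3(BJ)/def2-SVP in the gas phase that comes to -46.4 kcal/mol.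

And what of the third level, where both parts of the name are different? For the product side it has a reaction energy in electronic energy between the separate, relaxed molecules of the two sides at ωB97X-D/6-311+G(d,p)//B3LYP-D3(BJ)/def2-SVP in the gas phase that comes to -49.4 kcal/mol. For the saddle point it has a barrier in electronic energy above the separated molecules at ωB97X-D/6-311+G(d,p)//B3LYP-D3(BJ)/def2-SVP in the gas phase that comes to 18.0 kcal/mol. As for the difference, going from B3LYP-D3(BJ)/def2-SVP to ωB97X-D/6-311+G(d,p)//B3LYP-D3(BJ)/def2-SVP, in electronic energy in the gas phase, raises the barrier, counted from the separated molecules, by 6.0 kcal/mol.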